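In `C[C@H]1[C@H](C(F)(F)F)[C@@H:8]2[N:5]=[N:2][C@@:9]1(C)[N:1]=[N:4]2>>C[C@H]1[C@H](C(F)(F)F)[CH:8]=[N:5][N:2]=[C:9]1C.[N:4]#[N:1]`, the bonds C9-N1 and N4-C8 have to break. Now look at what else changes around them. C9-N2 rises to a double bond, and so does C8-N5, while N5-N2 drops to a single bond. N1-N4 ends as the triple bond of the dinitrogen that leaves. The organic product you are left with is a single six-membered ring, and it still carries the trifluoromethyl group and two methyl groups. The step drawn here, read from left to right, is a retro-Diels-Alder loss of dinitrogen from the bicyclic adduct of an azine and an alkene.

So what do you want to know about this step? How high is its barrier? Is there one number for that barrier, or are there several? Which way does each kind of energy move it? Before you can answer, you need a convention. Let us agree on this much: the level is ωB97M-V/def2-TZVP//B3LYP-D3(BJ)/def2-SVP in the gas phase and the energies are given in electronic energy, unless something else is named; a barrier is counted from the reactant at its lowest located minimum.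

So how high is the pass the molecule has to cross? The calculation finds a 12.1 kcal/mol barrier in electronic energy above the reactant at its lowest located minimum at ωB97M-V/def2-TZVP//B3LYP-D3(BJ)/def2-SVP in the gas phase. That is your starting number, and from here you walk through the kinds of energy one at a time.

What happens when zero-point energy enters? Now you are looking at a 10.3 kcal/mol barrier in electronic energy with zero-point energy above the reactant at its lowest located minimum at ωB97M-V/def2-TZVP//B3LYP-D3(BJ)/def2-SVP in the gas phase.

What is the next kind on your way? The enthalpy of activation is the heat content of the saddle point minus that of the reactant, with zero-point and thermal energy included. For our step you write down a 10.5 kcal/mol barrier in enthalpy above the reactant at its lowest located minimum at ωB97M-V/def2-TZVP//B3LYP-D3(BJ)/def2-SVP in the gas phase.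

Take one further move, to free energy in its harmonic form, with the pressure as reference. Here you have a 10.0 kcal/mol barrier in free energy (harmonic, 1 atm) above the reactant at its lowest located minimum at ωB97M-V/def2-TZVP//B3LYP-D3(BJ)/def2-SVP in the gas phase. What about the low modes, handled after Grimme? For those the calculation has a 10.0 kcal/mol barrier in free energy (low modes after Grimme, 1 atm) above the reactant at its lowest located minimum at ωB97M-V/def2-TZVP//B3LYP-D3(BJ)/def2-SVP in the gas phase.

One choice remains, the standard state, so switch your reference from a pressure to a concentration. Read the harmonic treatment there and you see a 10.0 kcal/mol barrier in free energy (harmonic, 1 M) above the reactant at its lowest located minimum at ωB97M-V/def2-TZVP//B3LYP-D3(BJ)/def2-SVP in the gas phase. The treatment of the low modes stands at a 10.0 kcal/mol barrier in free energy (low modes after Grimme, 1 M) above the reactant at its lowest located minimum at ωB97M-V/def2-TZVP//B3LYP-D3(BJ)/def2-SVP in the gas phase.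

Once the molecule is over the pass, where does it land? Two figures describe that landing, and you should write down both. One is a -35.0 kcal/mol reaction energy in electronic energy between the minima at the two ends of the path at B3LYP-D3(BJ)/def2-SVP in the gas phase. The other is a -37.1 kcal/mol reaction energy in electronic energy between the minima at the two ends of the path at ωB97M-V/def2-TZVP//B3LYP-D3(BJ)/def2-SVP in the gas phase.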